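Start with what is drawn. The diene partner is `N#C[c:2]1[cH:3][cH:8]o[cH:5]1`, a five-membered ring whose oxygen sits between C8 and C5. The cyano group stands on C2, and C2 is bonded to C5 on one side and to C3 on the other. C8 carries a hydrogen and has C3 as its carbon neighbour. The other partner is `C[N:1]=[O:4]`, with a methyl group on N1 and a double bond from N1 to O4.

Which bonds can be made? In every case the two ring carbons next to the ring oxygen each take one end of the nitroso unit, and the reacting atoms form a ring of six atoms at the transition state. On the two para paths C8-N1 forms and C5-O4 forms, giving `C[N:1]1[O:4][C@H:5]2O[C@@H:8]1[CH:3]=[C:2]2C#N` by the exo approach and `C[N:1]1[O:4][C@@H:5]2O[C@H:8]1[CH:3]=[C:2]2C#N` by the endo approach. These two drawings are mirror images, but the hand drawn is arbitrary: each path gives both enantiomers. On the endo meta path the ends are exchanged: C5-N1 forms and C8-O4 forms, giving `C[N:1]1[O:4][C@@H:8]2[CH:3]=[C:2](C#N)[C@H:5]1O2`. There nitrogen ends up on the carbon next to the cyano-bearing C2.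

What would one say from the structures alone? The forecaster reasoned that the cyano group pulls electron density out of the ring, mainly at C5. It thought that N1 would seek the richer diene terminus, which it judged to be C8. The two para paths should therefore have the smaller barriers, and the endo meta path was expected to come above both. Between the para paths the forecaster argued that the endo arrangement would bring the methyl group against the ring with nothing to win from it, so the exo para path should have the smallest barrier of the three.

How high are the barriers? For the energies, barriers are counted from the separated molecules; unless something else is named they are given in electronic energy, in the gas phase, at ωB97M-V/def2-TZVP//B3LYP-D3(BJ)/def2-SVP. On the ranking, the blind forecast that the barriers would rise in the order the exo para path, the endo para path and the endo meta path does not hold: in rising order of the barrier in electronic energy above the separated molecules at ωB97M-V/def2-TZVP//B3LYP-D3(BJ)/def2-SVP in the gas phase: the endo meta path, 18.6 kcal/mol; the endo para path, 21.0 kcal/mol; the exo para path, 25.0 kcal/mol.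

How wide is the gap at the fork? By the computed numbers, the barrier in electronic energy above the separated molecules at ωB97M-V/def2-TZVP//B3LYP-D3(BJ)/def2-SVP in the gas phase of the endo meta path lies 6.4 kcal/mol below that of the exo para path. The comparison that stays within the endo approach comes at the end.

Do the products differ in energy? The three adducts come out as follows, in rising order of the reaction energy in electronic energy between the separate, relaxed molecules of the two sides at ωB97M-V/def2-TZVP//B3LYP-D3(BJ)/def2-SVP in the gas phase: the endo meta path, -6.0 kcal/mol, and the endo para path, -5.9 kcal/mol, and the exo para path, -5.9 kcal/mol, about the same.

How far have the new bonds come at each saddle point? Here bond orders are Wiberg bond orders in the IAO basis, at B3LYP-D3(BJ)/def2-SVP. On the exo para path, C8-N1 has covered 67% of the way to its product bond order at the transition state of the exo para path, while C5-O4 has covered 37% of the way to its product bond order. The same two bonds can be followed in the endo approach: C8-N1 has covered 73% of the way to its product bond order at the transition state of the endo para path, and C5-O4 has covered 40% of the way to its product bond order. With the ends exchanged, C5-N1 has covered 82% of the way to its product bond order at the transition state of the endo meta path, and C8-O4 has covered 42% of the way to its product bond order.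

Which of the two new bonds is further along in each case? At the transition state of the exo para path, C5-O4 is less advanced than C8-N1. Likewise, C8-N1 is further along than C5-O4 at the transition state of the endo para path. And at the transition state of the endo meta path, C5-N1 is further along than C8-O4. In all three the bond to nitrogen is the one named as further along.

Where on the way from reactants to product does each saddle point lie? The two forming bonds have made 52% of their change in bond order on average at the transition state of the exo para path, and the transition state of the exo para path is central. The two forming bonds have made 56% of their change in bond order on average at the transition state of the endo para path, and the transition state of the endo para path is central. The two forming bonds have made 62% of their change in bond order on average at the transition state of the endo meta path, and the transition state of the endo meta path is late.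

What remains is the choice between the two endo paths, which differ only in which ring carbon takes nitrogen. In the calculation, the endo meta path is favoured over the endo para path, of the paths computed, and the barrier in electronic energy above the separated molecules at ωB97M-V/def2-TZVP//B3LYP-D3(BJ)/def2-SVP in the gas phase of the endo meta path lies 2.4 kcal/mol below that of the endo para path.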